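Student: How high is the barrier of this step, and how far does the number differ from one level of theory to the next?

Tutor: Start with the bonds that have to change in `COc1ccc[c:8]([CH-:4][O:7][CH2:9][CH:5]=[CH2:3])c1>>COc1ccc[c:8]([C@@H:4]([CH2:3][CH:5]=[CH2:9])[O-:7])c1`: C3-C4 forms and C9-O7 breaks. Read the left side atom by atom. C4 carries the formal negative charge and is bonded to O7 and to the ring carbon C8, and the ring also bears a methoxy group. O7 is bonded to C9, a methylene end of a three-carbon chain. That chain runs from C9 through C5 to C3, with a terminal double bond between C5 and C3.

Now the right side. C4 is bonded to C3, O7 carries the formal negative charge, and the chain hangs from C4 by its other end. C3-C5 drops to a single bond and C5-C9 rises to a double bond, which leaves C9 as the terminal methylene. The step drawn here, read from left to right, is a [2,3]-Wittig rearrangement.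

Three questions open up. How high does the saddle point between these two structures stand above the reactant? How much energy separates the two ends of the step? And what does each level of theory give for those two quantities?

The saddle point and the minima on both sides were optimised at B3LYP-D3(BJ)/def2-SVP in the gas phase, and each further level is a single point on those structures. Energies are given in electronic energy at B3LYP-D3(BJ)/def2-SVP in the gas phase and a barrier is counted from the reactant at its lowest located minimum, unless something else is named. In the calculation, the optimised saddle point stands at a 5.5 kcal/mol barrier in electronic energy above the reactant at its lowest located minimum at B3LYP-D3(BJ)/def2-SVP in the gas phase. The two ends of the step are related by a -20.2 kcal/mol reaction energy in electronic energy between the reactant and the product, each at its lowest located minimum at B3LYP-D3(BJ)/def2-SVP in the gas phase.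

Now keep the structures and exchange the level. The first single point places the saddle point at a 10.4 kcal/mol barrier in electronic energy above the reactant at its lowest located minimum at M06-2X/6-311+G(d,p)//B3LYP-D3(BJ)/def2-SVP in the gas phase. In electronic energy in the gas phase, the change from B3LYP-D3(BJ)/def2-SVP to M06-2X/6-311+G(d,p)//B3LYP-D3(BJ)/def2-SVP raises the barrier, counted from the reactant at its lowest located minimum, by 4.9 kcal/mol. For the two ends, the same single points show a -22.1 kcal/mol reaction energy in electronic energy between the reactant and the product, each at its lowest located minimum at M06-2X/6-311+G(d,p)//B3LYP-D3(BJ)/def2-SVP in the gas phase.

What comes out when the basis set alone is exchanged? The saddle point now stands at an 11.0 kcal/mol barrier in electronic energy above the reactant at its lowest located minimum at M06-2X/def2-TZVP//B3LYP-D3(BJ)/def2-SVP in the gas phase. In electronic energy in the gas phase, the change from B3LYP-D3(BJ)/def2-SVP to M06-2X/def2-TZVP//B3LYP-D3(BJ)/def2-SVP raises the barrier, counted from the reactant at its lowest located minimum, by 5.5 kcal/mol. The two ends show a -20.6 kcal/mol reaction energy in electronic energy between the reactant and the product, each at its lowest located minimum at M06-2X/def2-TZVP//B3LYP-D3(BJ)/def2-SVP in the gas phase.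

One question remains: what does a different functional give with that basis set? For the two ends, the single points show a -23.8 kcal/mol reaction energy in electronic energy between the reactant and the product, each at its lowest located minimum at ωB97M-V/def2-TZVP//B3LYP-D3(BJ)/def2-SVP in the gas phase. The saddle point stands at an 11.4 kcal/mol barrier in electronic energy above the reactant at its lowest located minimum at ωB97M-V/def2-TZVP//B3LYP-D3(BJ)/def2-SVP in the gas phase. In electronic energy in the gas phase, the change from B3LYP-D3(BJ)/def2-SVP to ωB97M-V/def2-TZVP//B3LYP-D3(BJ)/def2-SVP raises the barrier, counted from the reactant at its lowest located minimum, by 5.9 kcal/mol.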